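`Fc1cccc(-[c:8]2[cH:4]cc[c:9]([O:6][CH2:11][CH:1]=[CH2:10])[cH:3]2)c1>>Fc1cccc([C:8]2=[CH:4]C=C[C:9](=[O:6])[C@@H:3]2[CH2:10][CH:1]=[CH2:11])c1`

`c1c[cH:4][c:8](C2CC2)[cH:3][c:9]1[O:6][CH2:11][CH:1]=[CH2:10]>>C1=C[CH:4]=[C:8](C2CC2)[C@@H:3]([CH2:10][CH:1]=[CH2:11])[C:9]1=[O:6]`

One class holds both reactions shown: taken from left to right as drawn, either one is a Claisen-type [3,3]-sigmatropic rearrangement of an allyl vinyl or allyl aryl ether, sulfide or amine.

One group separates the two reactions: the 3-fluorophenyl member has a 3-fluorophenyl ring where the cyclopropyl member has a cyclopropyl ring. On the left-hand side of each stands an allyl aryl ether, with the allyl chain on O6 and O6 on C9 of a benzene ring. On the right-hand side stands a six-membered ring ketone that carries the allyl chain on a ring carbon. The right-hand side has a bond that the left-hand side lacks: C3-C10, which joins the ring carbon C3 to the end carbon of the chain. The left-hand side has O6-C11, and on the right-hand side that bond is gone. The chain is therefore attached through C10 on the right and through C11 on the left. C9-O6 rises to a double bond, the ketone. In the chain, C11-C1 rises to a double bond and C1-C10 drops to a single bond, so C11 is the free methylene end on the right. In the ring, C3-C9 and C8-C3 drop to single bonds, and C4-C8 rises to a double bond. The changed group is attached to C8 on both sides. C8 is itself an atom whose ring bonds change. It stands next to C3, where the new bond forms, and two bonds from C9, which carries the oxygen.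

Reactants and products keep their gas-phase structures, and the solvent model is applied to these in a single-point calculation; lower means more negative or less positive, and a lower member is named only where the two differ by more than 1.0 kcal/mol; both reaction energies are defined alike: the difference between the reactant and the product, each at its lowest located minimum, with the left-hand side subtracted; what is compared throughout is the electronic reaction energy at B3LYP-D3(BJ)/def2-SVP.

Taken in the gas phase, the reaction energy is 9.2 kcal/mol in the 3-fluorophenyl member's case and 10.4 kcal/mol in the cyclopropyl member's; the 3-fluorophenyl member's reaction energy is the lower of the two, by 1.2 kcal/mol.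

The reaction energies in a conductor-like polarizable continuum model of acetonitrile are 7.3 kcal/mol (the 3-fluorophenyl member) and 8.5 kcal/mol (the cyclopropyl member); the difference comes to 1.2 kcal/mol, and the lower value belongs to the 3-fluorophenyl member.

The difference, the cyclopropyl member's reaction energy less the 3-fluorophenyl member's, is itself a reaction energy: that of a formal exchange, the cyclopropyl member's reaction run forwards and the 3-fluorophenyl member's run backwards.

The shifts from the gas phase to the conductor-like model of acetonitrile are -1.9 kcal/mol (the 3-fluorophenyl member) and -1.9 kcal/mol (the cyclopropyl member): the difference stays at +1.2 kcal/mol, the same to the tenth.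

From 1,515 reactions of this class 1,477 pairs were formed and counted: this change of medium shifts a reaction energy by 1.1 kcal/mol and the difference within a pair by 0.5 kcal/mol, median sizes; in eight pairs out of ten the difference changes by at most 1.1 kcal/mol; 1,083 pairs can be ranked in the gas phase, and in the conductor-like model of acetonitrile the ranking is unchanged in 952, reversed in none and lost, as too close, in 131; this pair was itself counted.

If the pair is a new one of this class, the difference in the gas phase is kept as the estimate in the conductor-like model of acetonitrile, with 1.1 kcal/mol either way covering eight cases out of ten; the lower member stays the lower in 952 of 1,083 pairs that can be ranked; the 0.5 kcal/mol of a difference compares with 1.1 kcal/mol for a reaction energy on its own: at least double; what is measured is the change of medium, not the error of the continuum model.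

In this pair the difference is the same to the tenth at both settings, within the rule's 1.1 kcal/mol; the ranking is the same both times: the 3-fluorophenyl member lies lower in the gas phase and in the conductor-like model of acetonitrile.

How often such an estimate holds was counted on some computed cases of the class; for further cases it may hold less often.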